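Here is today's problem. Take the rearrangement `[H]/N=C\[C:2](=[N:7]/[H])[CH:9](/[C:5](C)=N/[H])[NH2:4]>>[H]/N=C\[C:2]([NH2:7])(/[C:5](C)=N/[H])/[CH:9]=[N:4]/[H]`. What follows is electronic energy at B3LYP-D3/TZVP in the gas phase wherever nothing else is named, with each barrier counted from the reactant as the data set optimised it on its own. The energies are the RGD1 data set's own, at B3LYP-D3/TZVP; the set assigned the saddle point to this reaction with a trained classifier and reports no path followed from it at a DFT level; bond orders and charges are ours, at B3LYP-D3(BJ)/def2-SVP on the data set's geometries. You are asked how high the barrier is, and how long the four forming and breaking bonds C2-C5, N7-H4, C9-C5 and N4-H4 are at the transition state.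

Now to the solution, and you begin with the drawn structures. In the reactant, C9 carries three things that matter: the amino nitrogen N4 with its hydrogen H4, the methyl-bearing imine carbon C5, and the neighbouring carbon C2, which is doubly bonded to N7. In the product, C5 sits on C2, N7 holds the former H4 as an amino group, and C9 is doubly bonded to N4. What has to change? The bond C2-C5 forms and the bond C9-C5 breaks, so the imine-bearing group sits on the neighbouring carbon. The bond N7-H4 forms while N4-H4 breaks. The bond C9-N4 rises to a double bond, and C2-N7 drops to a single bond. The amine and the imine have exchanged places across the two carbons.

What kind of transition state holds all this? The reacting atoms form a ring of six atoms. That leaves you with a question: at the saddle point, which of the two events shows the greater change, the shift of carbon or the shift of hydrogen?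

You need a yardstick for that: bond orders are Wiberg bond orders in the IAO basis and charges are IAO charges, at B3LYP-D3(BJ)/def2-SVP on the data set's geometries. For the carbon shift, the calculation gives that C9-C5 stands at 78% of its change in bond order at the transition state, and C2-C5 stands at 60% of its change in bond order. For the hydrogen, N4-H4 stands at 15% of its change in bond order, and N7-H4 stands at 12% of its change in bond order. How do the two breaking bonds compare directly? In the calculation the bond order of N4-H4 at the transition state, 0.77, is larger than that of C9-C5, 0.22.

Where do the atoms stand in space? The calculated saddle point has lengths of 1.79 Å for C2-C5 and 1.88 Å for N7-H4 and 2.18 Å for C9-C5 and 1.04 Å for N4-H4 at the transition state.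

And the two bonds that change their order? The calculation gives a C9-N4 bond order of 1.49 and a C2-N7 bond order of 1.33.

How high is the climb? The calculation gives a 51.4 kcal/mol barrier in electronic energy at B3LYP-D3/TZVP in the gas phase (above the reactant as the data set optimised it on its own). What does the exchange cost between the two sides? The calculation gives a reaction energy of 6.9 kcal/mol in electronic energy at B3LYP-D3/TZVP in the gas phase (between the molecules of the two sides, each as the data set optimised it on its own). For the back reaction it gives a reverse barrier of 44.5 kcal/mol in electronic energy at B3LYP-D3/TZVP in the gas phase (above the product as the data set optimised it on its own).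

In short: a barrier of 51.4 kcal/mol in electronic energy at B3LYP-D3/TZVP in the gas phase (above the reactant as the data set optimised it on its own); C2-C5 at 1.79 Å and N7-H4 at 1.88 Å and C9-C5 at 2.18 Å and N4-H4 at 1.04 Å at the transition state.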